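Read from the drawn structures, the four-carbon partner `[CH2:1]=[CH:5][C:8](=[CH2:2])Cl` carries a chlorine atom on the inner carbon C8, while its two ends, C1 and C2, are plain methylene groups. The other partner, `O=C1C=CC(=O)[C:4](Br)=[CH:7]1`, is a six-membered ring with two carbonyl groups; its reacting carbons C4 and C7 each stand next to one of these carbonyl carbons, and C4 also bears the bromine atom. In the product `O=C1C=CC(=O)[C@:4]2(Br)[CH2:1][CH:5]=[C:8](Cl)[CH2:2][C@H:7]12` the bonds C1-C4 and C2-C7 are new bonds. C5-C8 rises to a double bond. C1-C5, C8-C2 and C4-C7 each drop to a single bond. The reacting atoms form a ring of six at the saddle point, and the path treated is the endo one.

The forecaster reasoned that the two carbonyl groups pull electron density from the reacting alkene, and it reasoned that the bromine on C4 adds polarization. The chlorine on C8 was expected neither to help nor to hinder strongly. The forecaster thought that the bromine would nevertheless make the approach to C4 more costly than for a ring lacking it. For the reaction energy, the forecaster argued that turning two pi bonds into two sigma bonds should release much energy, and it expected this to be tempered by lost conjugation with the carbonyl groups and by the new quaternary carbon.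

A convention is needed at this point: what follows is electronic energy at ωB97M-V/def2-TZVP on geometries from B3LYP-D3(BJ)/def2-SVP in the gas phase wherever nothing else is named, with each barrier counted from the separated molecules. For the saddle point the calculation finds a 14.3 kcal/mol barrier in electronic energy above the separated molecules at ωB97M-V/def2-TZVP//B3LYP-D3(BJ)/def2-SVP in the gas phase. On the height of this climb, the blind forecast of 15.0 kcal/mol for the barrier in electronic energy above the separated molecules at ωB97M-V/def2-TZVP//B3LYP-D3(BJ)/def2-SVP in the gas phase lies 0.7 kcal/mol over the calculated value and counts as a hit. The blind forecast of -32.0 kcal/mol for the reaction energy in electronic energy between the separate, relaxed molecules of the two sides at ωB97M-V/def2-TZVP//B3LYP-D3(BJ)/def2-SVP in the gas phase lies 15.0 kcal/mol over the calculated value.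

The same saddle point can be quoted in other kinds of energy. With vibrational zero-point terms included, going from electronic energy to electronic energy with zero-point energy at B3LYP-D3(BJ)/def2-SVP in the gas phase raises the barrier, counted from the separated molecules, by 1.4 kcal/mol. For the thermal step beyond that, going from electronic energy to enthalpy at B3LYP-D3(BJ)/def2-SVP in the gas phase moves the barrier, counted from the separated molecules, by 0.8 kcal/mol, which counts as about the same. The free energy is a different quantity again, and the computed value is a 29.5 kcal/mol barrier in free energy (harmonic, 1 atm) above the separated molecules at ωB97M-V/def2-TZVP//B3LYP-D3(BJ)/def2-SVP in the gas phase.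

Two further choices remain within the free energy. In the treatment of low modes after Grimme, the entropy of each vibration is placed between that of a harmonic oscillator and that of a free rotor, the softer the vibration the nearer to the rotor, while zero-point energy and enthalpy remain harmonic. Applied to this step it yields a 30.0 kcal/mol barrier in free energy (low modes after Grimme, 1 atm) above the separated molecules at ωB97M-V/def2-TZVP//B3LYP-D3(BJ)/def2-SVP in the gas phase. Changing the standard state within the harmonic treatment gives a 27.6 kcal/mol barrier in free energy (harmonic, 1 M) above the separated molecules at ωB97M-V/def2-TZVP//B3LYP-D3(BJ)/def2-SVP in the gas phase. With both choices made at once, the same saddle point stands as a 28.1 kcal/mol barrier in free energy (low modes after Grimme, 1 M) above the separated molecules at ωB97M-V/def2-TZVP//B3LYP-D3(BJ)/def2-SVP in the gas phase.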